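`O=[N+]([O-])c1cccc(-c2cccc(-[c:3]3[o:5][c:4](=O)[s:7][n:8]3)c2)c1`

I look at the drawing first. C3 carries a phenyl ring, and that ring carries a second phenyl ring with a nitro group on it. C4 carries a carbonyl oxygen. C3, O5, C4, S7 and N8 make up a five-membered ring. Here is the reaction as drawn: `O=[N+]([O-])c1cccc(-c2cccc(-[c:3]3[o:5][c:4](=O)[s:7][n:8]3)c2)c1>>O=[C:4]=[O:5].O=[N+]([O-])c1cccc(-c2cccc([C:3]#[N+:8][S-:7])c2)c1`. As drawn, from left to right, this step is a loss of carbon dioxide from a 1,3,4-oxathiazol-2-one to a nitrile sulfide.

I list the changes. C3-O5 breaks. S7-C4 breaks. C4-O5 rises to a double bond. C3-N8 stands as a triple bond on the product side. So C4 and O5 leave with the carbonyl oxygen as carbon dioxide. C3, N8 and S7 stay on the aryl ring as the nitrile sulfide.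

I turn to what a forecaster expected from these structures alone. The forecaster reasoned that both bonds must stretch in one synchronous transition state. It expected the ring to give up some stabilisation along the way. The distant nitro group should neither help nor hinder strongly. It expected the barrier to come from that stretching and that loss. The forecaster judged carbon dioxide very stable. It reasoned that the nitrile sulfide would be a high-energy dipole with separated charge. The forecaster concluded that the step would be uphill in electronic energy.

Now I fix my terms. The level is ωB97M-V/def2-TZVP//B3LYP-D3(BJ)/def2-SVP in the gas phase and the energies are given in electronic energy, unless something else is named; a barrier is counted from the reactant at its lowest located minimum.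

I start with the bare climb. The calculation arrives at a 41.6 kcal/mol barrier in electronic energy above the reactant at its lowest located minimum at ωB97M-V/def2-TZVP//B3LYP-D3(BJ)/def2-SVP in the gas phase. The blind forecast of 33.0 kcal/mol for the barrier in electronic energy above the reactant at its lowest located minimum at ωB97M-V/def2-TZVP//B3LYP-D3(BJ)/def2-SVP in the gas phase came out 8.6 kcal/mol too low.

I go on, one kind of energy at a time. Zero-point energy is my next stop, at a 39.5 kcal/mol barrier in electronic energy with zero-point energy above the reactant at its lowest located minimum at ωB97M-V/def2-TZVP//B3LYP-D3(BJ)/def2-SVP in the gas phase. Enthalpy follows, at a 40.0 kcal/mol barrier in enthalpy above the reactant at its lowest located minimum at ωB97M-V/def2-TZVP//B3LYP-D3(BJ)/def2-SVP in the gas phase.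

The free energy of activation is the free energy of the transition state minus that of the reactant, the quantity that enters a rate expression.

I commit to that kind now. The calculation arrives here at a 38.4 kcal/mol barrier in free energy (harmonic, 1 atm) above the reactant at its lowest located minimum at ωB97M-V/def2-TZVP//B3LYP-D3(BJ)/def2-SVP in the gas phase. Going from electronic energy to free energy (harmonic, 1 atm) at B3LYP-D3(BJ)/def2-SVP in the gas phase lowers the barrier, counted from the reactant at its lowest located minimum, by 3.2 kcal/mol. The low modes come next, with a 38.8 kcal/mol barrier in free energy (low modes after Grimme, 1 atm) above the reactant at its lowest located minimum at ωB97M-V/def2-TZVP//B3LYP-D3(BJ)/def2-SVP in the gas phase. The standard state is my final switch, with a 38.4 kcal/mol barrier in free energy (harmonic, 1 M) above the reactant at its lowest located minimum at ωB97M-V/def2-TZVP//B3LYP-D3(BJ)/def2-SVP in the gas phase and a 38.8 kcal/mol barrier in free energy (low modes after Grimme, 1 M) above the reactant at its lowest located minimum at ωB97M-V/def2-TZVP//B3LYP-D3(BJ)/def2-SVP in the gas phase.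

Where does the count start? The minimum at the reactant end of the path is a starting point of its own, and from it I count a 41.5 kcal/mol barrier in electronic energy above the minimum at the reactant end of the path at ωB97M-V/def2-TZVP//B3LYP-D3(BJ)/def2-SVP in the gas phase.

Now I look at where the step leads. The path shows a 17.6 kcal/mol reaction energy in electronic energy between the minima at the two ends of the path at ωB97M-V/def2-TZVP//B3LYP-D3(BJ)/def2-SVP in the gas phase. The same path also has an 8.5 kcal/mol reaction energy in electronic energy between the minima at the two ends of the path at B3LYP-D3(BJ)/def2-SVP in the gas phase. The step comes to a 22.3 kcal/mol reaction energy in electronic energy between the separate, relaxed molecules of the two sides at ωB97M-V/def2-TZVP//B3LYP-D3(BJ)/def2-SVP in the gas phase. The blind forecast of 8.0 kcal/mol for the reaction energy in electronic energy between the separate, relaxed molecules of the two sides at ωB97M-V/def2-TZVP//B3LYP-D3(BJ)/def2-SVP in the gas phase came out 14.3 kcal/mol too low.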